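Which bonds have to change in `COc1ccccc1[C@H:6](C)[c:4]1[n:1][o:9][c:7](=O)[o:2]1>>COc1ccccc1[C@H:6](C)[N:1]=[C:4]=[O:2].O=[C:7]=[O:9]`? C6-N1 has to form, while C6-C4, N1-O9 and C7-O2 have to break. The ring of the reactant holds five atoms: C4, N1, O9, C7 and O2. C6 is bonded to C4 and also carries a methyl group, a hydrogen and the benzene ring with its methoxy group. On the product side C6 stands on N1, and C4 now sits between N1 and O2. C4-O2 rises to a double bond. C7 leaves with O9 and the carbonyl oxygen it already carries, and O9-C7 rises to a double bond in the carbon dioxide. As drawn, from left to right, this step is a loss of carbon dioxide from a dioxazolone to an isocyanate (the Lossen type).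

What has to be known about this step? A saddle point links the two sides, and it was located at B3LYP-D3(BJ)/def2-SVP. That saddle point and the minima on both sides stay as optimised there, and every other level named below is a single point on those geometries. How high is the saddle point, what separates the two sides in energy, and how far do these numbers differ from level to level?

Unless something else is named, an energy here is an electronic energy at B3LYP-D3(BJ)/def2-SVP in the gas phase, and a barrier is counted from the reactant at its lowest located minimum. For the saddle point, the calculation finds a 37.3 kcal/mol barrier in electronic energy above the reactant at its lowest located minimum at B3LYP-D3(BJ)/def2-SVP in the gas phase. For the whole step there is a reaction energy in electronic energy between the separate, relaxed molecules of the two sides at B3LYP-D3(BJ)/def2-SVP in the gas phase that comes to -40.1 kcal/mol.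

What does a single point with a different method give on these same structures? Take M06-2X/6-31G(d) next. The saddle point now stands at a 48.6 kcal/mol barrier in electronic energy above the reactant at its lowest located minimum at M06-2X/6-31G(d)//B3LYP-D3(BJ)/def2-SVP in the gas phase. The whole step comes out with a reaction energy in electronic energy between the separate, relaxed molecules of the two sides at M06-2X/6-31G(d)//B3LYP-D3(BJ)/def2-SVP in the gas phase that comes to -31.7 kcal/mol. And the size of the shift? Set against B3LYP-D3(BJ)/def2-SVP, M06-2X/6-31G(d)//B3LYP-D3(BJ)/def2-SVP raises the barrier, counted from the reactant at its lowest located minimum, by 11.3 kcal/mol, both in electronic energy in the gas phase.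

What happens when the basis set is changed to the one in M06-2X/6-311+G(d,p)? The same saddle point receives a 43.5 kcal/mol barrier in electronic energy above the reactant at its lowest located minimum at M06-2X/6-311+G(d,p)//B3LYP-D3(BJ)/def2-SVP in the gas phase. Across the step the single points yield a reaction energy in electronic energy between the separate, relaxed molecules of the two sides at M06-2X/6-311+G(d,p)//B3LYP-D3(BJ)/def2-SVP in the gas phase that comes to -40.7 kcal/mol. Again the shift needs stating: set against B3LYP-D3(BJ)/def2-SVP, M06-2X/6-311+G(d,p)//B3LYP-D3(BJ)/def2-SVP raises the barrier, counted from the reactant at its lowest located minimum, by 6.2 kcal/mol, both in electronic energy in the gas phase.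

One name remains to be asked about, ωB97M-V/def2-TZVP. Its single points give the saddle point a 42.3 kcal/mol barrier in electronic energy above the reactant at its lowest located minimum at ωB97M-V/def2-TZVP//B3LYP-D3(BJ)/def2-SVP in the gas phase. For the step as a whole they yield a reaction energy in electronic energy between the separate, relaxed molecules of the two sides at ωB97M-V/def2-TZVP//B3LYP-D3(BJ)/def2-SVP in the gas phase that comes to -36.8 kcal/mol. The last shift is this: set against B3LYP-D3(BJ)/def2-SVP, ωB97M-V/def2-TZVP//B3LYP-D3(BJ)/def2-SVP raises the barrier, counted from the reactant at its lowest located minimum, by 5.0 kcal/mol, both in electronic energy in the gas phase.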